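I take the drawing as it stands: `c1coc(/[CH:5]=[CH:1]/[CH:2]=[CH2:7])c1.CC(=O)/[CH:6]=[CH:8]/Cl>>CC(=O)[C@@H:6]1[CH2:7][CH:2]=[CH:1][C@H:5](c2ccco2)[C@H:8]1Cl`. Partner A is `[CH2:7]=[CH:2]/[CH:1]=[CH:5]/c1ccco1`, which bears C1, C2, C5 and C7, and partner B is `CC(=O)/[CH:6]=[CH:8]/Cl`, which bears C6 and C8. C5 carries the furan ring. C6 carries the acetyl group. C8 carries the chlorine. C7 is a methylene end. C1 and C2 sit between C5 and C7.

Now I do the bookkeeping. As drawn, from left to right, this step is a Diels-Alder reaction. Two bonds form: C7-C6 and C5-C8. A ring of six atoms closes. C2-C1 rises to a double bond. C7-C2 drops to a single bond. C1-C5 drops to a single bond. C6-C8 drops to a single bond.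

I write down what is open. What do C7-C6 and C5-C8 look like at the transition state? Which partner gives electrons? What does it cost to bend each partner into shape? How high is the climb, and where does the step end?

I go to the saddle point. It is endo, with the acetyl carbonyl group s-cis to the reacting C6-C8 double bond, and has a single imaginary frequency of 494i cm-1. The optimised structure has lengths of 2.19 Å for C7-C6 and 2.24 Å for C5-C8 at the transition state. I set those beside C7-C6 measuring 1.54 Å at the product end of the path and C5-C8 measuring 1.54 Å.

Lengths are one measure. I want a second one. Bond orders are Wiberg bond orders in the IAO basis and charges are IAO charges, at B3LYP-D3(BJ)/def2-SVP. C7-C6 stands at 39% of its change in bond order at the transition state, and C5-C8 stands at 36% of its change in bond order. Which of the two has come further? C7-C6 and C5-C8 are about equally far along at the transition state.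

Next, the old skeleton. Along the chain of partner A I find a C2-C1 bond order of 1.44 at the transition state, a C7-C2 bond order of 1.44 and a C1-C5 bond order of 1.38. On partner B I find a C6-C8 bond order of 1.40.

Where does this place the saddle point between reactants and product? The transition state is early, and along the path the bonds change in one stage.

Now the electrons. Which way do they move? Partner A has given up 0.10 e of charge at the transition state, and partner B has taken up 0.10 e of charge at the transition state. I check the frontier orbitals next. The gap from the HOMO of partner B to the LUMO of partner A at B3LYP-D3(BJ)/def2-SVP, 5.5 eV, is larger than the gap from the HOMO of partner A to the LUMO of partner B at B3LYP-D3(BJ)/def2-SVP, 3.6 eV.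

I have held the energies back until here. Here the level is PBE0-D3(BJ)/def2-TZVP//B3LYP-D3(BJ)/def2-SVP in the gas phase, energies are told in electronic energy and a barrier is measured from the separated molecules, save where something else is named. What does the bending cost? The electronic distortion energy of partner A at B3LYP-D3(BJ)/def2-SVP in the gas phase, 20.8 kcal/mol, is larger than that of partner B, 13.0 kcal/mol. Against that cost I set an electronic interaction energy of -22.2 kcal/mol between the two distorted partners at the transition state at B3LYP-D3(BJ)/def2-SVP in the gas phase.

How high is the climb? The calculation gives a barrier that comes to 13.4 kcal/mol in electronic energy above the separated molecules at PBE0-D3(BJ)/def2-TZVP//B3LYP-D3(BJ)/def2-SVP in the gas phase.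

One question remains: where does the step end? The path finishes with a -41.7 kcal/mol reaction energy in electronic energy between the separate, relaxed molecules of the two sides at PBE0-D3(BJ)/def2-TZVP//B3LYP-D3(BJ)/def2-SVP in the gas phase.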